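The bonds at stake in `O=C(C(F)(F)F)[C@H:7]1[CH:4]=[N:9][CH2:2]1>>O=C(C(F)(F)F)/[CH:7]=[CH:4]\[N:9]=[CH2:2]` are C7-C2, C7-C4, N9-C2 and C4-N9. C7-C2 breaks, and the ring opens there. C7-C4 rises to a double bond. N9-C2 rises to a double bond. C4-N9 drops to a single bond.

The reactant as drawn is a four-membered ring holding one nitrogen and one carbon-nitrogen double bond. C7 carries a hydrogen and the trifluoroacetyl group. C4 carries a hydrogen and stands between C7 and N9. C2 is the ring's methylene carbon, joined to N9 and C7. The product as drawn has no ring at all: a chain runs from the ketone carbon through C7, C4 and N9, and C2 is its methylene end. The trifluoroacetyl group stays on C7 in the product. As drawn, from left to right, this step is a four-electron ring opening of a 1-azetine.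

Three things are open from the structures alone: the height of the barrier, the place of the transition state along the path, and the number of stages in that path. For everything below, energies are given in electronic energy at B3LYP-D3(BJ)/def2-SVP in the gas phase, unless something else is named, and a barrier is counted from the minimum at the reactant end of the path. For the bonds, bond orders are Wiberg bond orders in the IAO basis.

The bond to keep an eye on is C7-C2, the ring bond that breaks. How long is it on the climb, and what has the energy reached there? 26% into the stretch of the path in which the bonds change, the electronic energy at B3LYP-D3(BJ)/def2-SVP in the gas phase stands at 24.2 kcal/mol above the minimum at the reactant end of the path; C7-C2 is 2.01 Å long (bond order 0.69). Where does the transition state lie? The transition state lies at 39% of the stretch of the path in which the bonds change. How does that position read by the bond changes? Judged by how far the bond changes have come, the transition state is central. And C7-C2 itself: where along the stretch does its change reach the midpoint? C7-C2 reaches half of its change at 41% of the stretch of the path in which the bonds change.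

How high is the barrier? The calculation gives a barrier of 27.8 kcal/mol in electronic energy above the minimum at the reactant end of the path at B3LYP-D3(BJ)/def2-SVP in the gas phase. Beside it stands a barrier of 32.4 kcal/mol in electronic energy above the minimum at the reactant end of the path at ωB97M-V/def2-TZVP//B3LYP-D3(BJ)/def2-SVP in the gas phase. How many stages does the path have? The path has a single stage.

What do C7 and C2 look like toward the close of the stretch? 96% into the stretch of the path in which the bonds change, the electronic energy at B3LYP-D3(BJ)/def2-SVP in the gas phase stands at 1.1 kcal/mol below the minimum at the reactant end of the path; C7-C2 is 2.72 Å long (bond order 0.08). The point at 96% of that stretch is not the path's end: its energy stands 9.4 kcal/mol above the minimum at the product end of the path. The step has a -10.5 kcal/mol reaction energy in electronic energy between the minima at the two ends of the path at B3LYP-D3(BJ)/def2-SVP in the gas phase.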